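`N#Cc1ccc(/[CH:2]=[CH:6]\[CH2:8][O:3][C:5]#[N:1])cc1>>N#Cc1ccc([C@@H:2]([N:1]=[C:5]=[O:3])[CH:6]=[CH2:8])cc1`

`CC(C)O/[CH:2]=[CH:6]\[CH2:8][O:3][C:5]#[N:1]>>CC(C)O[C@@H:2]([CH:6]=[CH2:8])[N:1]=[C:5]=[O:3]`

Read from left to right, both reactions drawn here are of one class: each is a [3,3]-sigmatropic rearrangement of an allylic cyanate or thiocyanate to an isocyanate or isothiocyanate.

Same in both: an allylic cyanate chain running N1, C5, O3, C8, C6, C2. C5 carries N1 by a triple bond and O3 by a single bond, O3 sits on the methylene carbon C8, and C8 is joined to C6, one end of the C6-C2 double bond. The bond changes are shared too: N1-C2 forms and O3-C8 breaks. C6-C2 drops to a single bond, while C8-C6 and C5-O3 each rise to a double bond. N1-C5 is a triple bond in the reactant and a double bond in the product. At the transition state the reacting atoms form a ring of six atoms.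

The one changed group sits directly on C2, an atom that gains a bond. In the 4-cyanophenyl member, C2 carries a benzene ring, with a cyano group on the ring position opposite that attachment. In the isopropoxy member, C2 carries an ether oxygen, which in turn carries an isopropyl group. Both products are isocyanates: N1, C5 and O3 make up the isocyanate group, bound through N1 to C2, and C6 and C8 form a terminal vinyl group on C2. C2 is a stereocentre in each product.

Each structure is the one optimised at B3LYP-D3(BJ)/def2-SVP, whatever the level of its energy; electronic energy and the gas phase apply to every barrier here; the two barriers have the same kind of zero: the reactant at its lowest located minimum; which barrier is the lower is said only for gaps over 1.0 kcal/mol.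

At B3LYP-D3(BJ)/def2-SVP the calculation gives 15.0 kcal/mol for the 4-cyanophenyl member and 9.3 kcal/mol for the isopropoxy member; between the two lies a gap of 5.7 kcal/mol, the isopropoxy member being the lower.

At B3LYP-D3(BJ)/def2-TZVP the barrier is 12.8 kcal/mol for the 4-cyanophenyl member and 6.8 kcal/mol for the isopropoxy member: the isopropoxy member has the lower barrier, by 6.0 kcal/mol.

Between B3LYP-D3(BJ)/def2-SVP and B3LYP-D3(BJ)/def2-TZVP the two barriers move by -2.2 kcal/mol (the 4-cyanophenyl member) and -2.5 kcal/mol (the isopropoxy member); the isopropoxy member's barrier less the 4-cyanophenyl member's makes a gap of -5.7 kcal/mol before the change and of -6.0 kcal/mol after, a move of 0.3 kcal/mol.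

Among 206 counted pairs that 148 reactions of the class form, by size, the median move is 2.0 kcal/mol for a barrier and 0.4 kcal/mol for a gap, and eight gaps of ten move by 0.7 kcal/mol or less; among the 141 pairs with a called gap at B3LYP-D3(BJ)/def2-SVP the order is the same at B3LYP-D3(BJ)/def2-TZVP for 134, the other way round for none and too close to call for 7; this pair is one of those counted.

When a further pair of the class is taken up, carry the gap over from B3LYP-D3(BJ)/def2-SVP to B3LYP-D3(BJ)/def2-TZVP unchanged and allow 0.7 kcal/mol, which covers eight cases of ten; a single barrier is another matter: its median move, 2.0 kcal/mol, is at least twice the gap's, 0.4 kcal/mol; none of these numbers says how accurate either level is.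

With 0.3 kcal/mol, the move of this pair's gap lies within the allowance of 0.7 kcal/mol; the pair's order holds: the isopropoxy member has the lower barrier at B3LYP-D3(BJ)/def2-SVP and at B3LYP-D3(BJ)/def2-TZVP.

How often such an estimate holds was counted on some computed cases of the class; for further cases it may hold less often.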